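Student: The same nitrone and the same trifluoromethyl alkyne can join in two orientations; how do I tell the two ring closures apart, and what does each one need?

Let us begin with the fork itself. Both paths start from `COc1ccc(/[CH:8]=[N+:1](/C)[O-:9])cc1` and `FC(F)(F)[C:5]#[CH:3]`. The nitrone offers a chain of three atoms, C8, N1 and O9, and its two ends are what the alkyne meets. The alkyne offers two carbons: C5, which carries the trifluoromethyl group, and C3, which carries a hydrogen. In either orientation the reacting atoms form a ring of five atoms at the transition state, and the outcome is a five-membered ring holding nitrogen and oxygen side by side.

What differs is which alkyne carbon meets which end. On the substituted carbon at carbon path, C8-C5 forms and O9-C3 forms, giving `COc1ccc([C@H:8]2[N:1](C)[O:9][CH:3]=[C:5]2C(F)(F)F)cc1`. On the substituted carbon at oxygen path, C8-C3 forms and O9-C5 forms, giving `COc1ccc([C@H:8]2[N:1](C)[O:9][C:5](C(F)(F)F)=[CH:3]2)cc1`. In the drawn structures the double bond C8-N1 drops to a single bond in both cases. The triple bond of the alkyne is left as the double bond of the new ring.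

That leaves several open questions. How close have the partners come at each saddle point? How is charge spread over the two alkyne carbons there? How high is each barrier from the common zero, and how large is the gap?

Take the geometry of the substituted carbon at carbon path to start with. Its optimised saddle point shows lengths of 2.30 Å for C8-C5 and 1.97 Å for O9-C3 at the transition state of the substituted carbon at carbon path. Turning to the substituted carbon at oxygen path, the corresponding structure has lengths of 2.22 Å for C8-C3 and 2.02 Å for O9-C5 at the transition state of the substituted carbon at oxygen path. As for where these saddle points lie along the way, the transition state is early in both paths.

Now the charges, and a word on what they mean: the charges are IAO charges and the bond orders are of Wiberg's kind, in the IAO basis, at B3LYP-D3(BJ)/def2-SVP. On the nitrone side, the two paths are about the same in the charge on C8 and the charge on O9, all at the transition state. The alkyne carbons are where the two structures can be told apart. The substituted carbon at carbon path has C5 with a charge of -0.19 e at the transition state of the substituted carbon at carbon path and C3 with a charge of -0.08 e. The substituted carbon at oxygen path has C3 with a charge of -0.23 e at the transition state of the substituted carbon at oxygen path and C5 with a charge of -0.05 e. Note which atom is which when you read these: C5 is bound for C8 in one orientation and for O9 in the other, and C3 takes the opposite role each time.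

For the energies we need a convention, stated once: barriers are counted from the separated molecules; unless something else is named they are given in electronic energy, in the gas phase, at ωB97M-V/def2-TZVP//B3LYP-D3(BJ)/def2-SVP. With that zero shared by both orientations, the calculation finds that from the substituted carbon at carbon path to the substituted carbon at oxygen path the barrier in electronic energy above the separated molecules at ωB97M-V/def2-TZVP//B3LYP-D3(BJ)/def2-SVP in the gas phase goes up by 1.5 kcal/mol, from 9.2 kcal/mol to 10.7 kcal/mol. The verdict then reads plainly: the substituted carbon at carbon path is favoured over the substituted carbon at oxygen path, of the paths computed.

What about the far side of each saddle point, the two ring products? There, the reaction energy in electronic energy between the separate, relaxed molecules of the two sides at ωB97M-V/def2-TZVP//B3LYP-D3(BJ)/def2-SVP in the gas phase on the substituted carbon at carbon path, -54.0 kcal/mol, is lower than that on the substituted carbon at oxygen path, -49.9 kcal/mol.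

One further thing you can look at for yourself is how the gap appears when the energies are taken at the level of the geometries: the barrier in electronic energy above the separated molecules at B3LYP-D3(BJ)/def2-SVP in the gas phase on the substituted carbon at carbon path, 4.6 kcal/mol, is lower than that on the substituted carbon at oxygen path, 6.6 kcal/mol.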